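What can be read off the drawing before any energy is asked for? The reactant `N#C[C@@H:1]1[NH:3][CH:8]=[N:6][CH2:9]1` is a ring of five atoms. C1 carries the cyano group and a hydrogen, and it is bonded to the nitrogen N3, which bears a hydrogen of its own. N3 is joined to C8, C8 is drawn with a double bond to N6, and N6 is joined to the methylene carbon C9, which closes the ring back to C1. The product `[N-]=C=[CH:1][NH:3][CH:8]=[N+:6]=[CH2:9]` is an open chain with a formal positive charge on N6 and a formal negative charge on the nitrogen of the former cyano group. One ring bond has to go: C1-C9 breaks. In the drawn product C9-N6 rises to a double bond, as does the bond from C1 to the cyano carbon, and the cyano triple bond drops to a double bond. At the saddle point the reacting atoms form a ring of five atoms.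

How high is the climb, and from where is it counted? A convention has to be fixed before a number means anything: barriers are counted from the minimum at the reactant end of the path; unless something else is named they are given in electronic energy, in the gas phase, at B3LYP-D3(BJ)/def2-SVP. The calculation then gives a 39.7 kcal/mol barrier in electronic energy above the minimum at the reactant end of the path at B3LYP-D3(BJ)/def2-SVP in the gas phase. How much energy separates the two ends of the path? The calculation finds a reaction energy of 35.5 kcal/mol in electronic energy between the minima at the two ends of the path at B3LYP-D3(BJ)/def2-SVP in the gas phase.

A sceptic asks next what belongs to the dispersion term alone. According to the calculation, at B3LYP-D3(BJ)/def2-SVP, in electronic energy, the D3(BJ) dispersion term moves the barrier, counted from the minimum at the reactant end of the path, by 0.4 kcal/mol, which counts as about the same. With that term left out, the calculation gives a 39.3 kcal/mol barrier in electronic energy above the minimum at the reactant end of the path at B3LYP/def2-SVP//B3LYP-D3(BJ)/def2-SVP in the gas phase.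

What does another functional with another basis set give for the same saddle point? The single points yield a 48.5 kcal/mol barrier in electronic energy above the minimum at the reactant end of the path at M06-2X/def2-TZVP//B3LYP-D3(BJ)/def2-SVP in the gas phase. Set against the geometry's own level, going from B3LYP-D3(BJ)/def2-SVP to M06-2X/def2-TZVP//B3LYP-D3(BJ)/def2-SVP, in electronic energy in the gas phase, raises the barrier, counted from the minimum at the reactant end of the path, by 8.8 kcal/mol. For the two ends the same treatment gives a reaction energy of 45.0 kcal/mol in electronic energy between the minima at the two ends of the path at M06-2X/def2-TZVP//B3LYP-D3(BJ)/def2-SVP in the gas phase.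

And the remaining functional? Here the calculation gives a 51.5 kcal/mol barrier in electronic energy above the minimum at the reactant end of the path at ωB97M-V/def2-TZVP//B3LYP-D3(BJ)/def2-SVP in the gas phase. The ends of the path are separated by a reaction energy of 49.7 kcal/mol in electronic energy between the minima at the two ends of the path at ωB97M-V/def2-TZVP//B3LYP-D3(BJ)/def2-SVP in the gas phase. As for the shift, going from B3LYP-D3(BJ)/def2-SVP to ωB97M-V/def2-TZVP//B3LYP-D3(BJ)/def2-SVP, in electronic energy in the gas phase, raises the barrier, counted from the minimum at the reactant end of the path, by 11.8 kcal/mol.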